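Start with the groups on the reacting atoms in `C[CH3:6].N[C:8](O)=[O:9]>>C[CH2:6][C:8](N)(O)[OH:9]`. On the left stand ethane, `C[CH3:6]`, and carbamic acid, `N[C:8](=[O:9])O`, both neutral as drawn. In ethane the reacting carbon C6 carries a methyl group, two hydrogens that take no part, and the hydrogen H6. In carbamic acid the reacting carbon C8 carries an amino group, a hydroxyl group and the doubly bonded oxygen O9. The steps of its class are taken from two public data sets and computed anew: those in which the same pattern of bonds between the same elements forms, breaks and changes in order. Every bond in ethane is a single bond, between carbon and carbon or between carbon and hydrogen. The one double bond on the left is C8-O9, so the step has to pair one carbon-hydrogen single bond of ethane with that carbon-oxygen double bond. The C6-H6 bond breaks. The new C6-C8 bond forms and joins the two molecules through carbon. H6 passes to the oxygen of the double bond, and the new H6-O9 bond forms. C8-O9 drops to a single bond. The amino group and the hydroxyl group of carbamic acid stay on C8 throughout, and the methyl group stays on C6. At the saddle point C6, H6, O9 and C8 form a ring of four atoms. The product is `C[CH2:6][C:8](N)(O)[OH:9]`, and what is new in it are the C6-C8 and H6-O9 bonds: C8 now bears an ethyl group, the amino group and two hydroxyl groups, one of them built on O9, while C6 is a methylene carbon between the methyl group and C8. Counted from the separated molecules: electronic energies, gas phase, geometries from B3LYP-D3(BJ)/def2-SVP throughout. From M06-2X/def2-TZVP to ωB97M-V/def2-TZVP this step's barrier goes from 83.2 kcal/mol to 83.4 kcal/mol: by +0.2 kcal/mol. Of its class 89 steps are computed alike: for them that move has a median of +0.6 kcal/mol, and eight of ten lie between -0.9 kcal/mol and +1.2 kcal/mol: this step lies inside that span. A next step of this class computed alike: its barrier at M06-2X/def2-TZVP plus the class's median, give or take 1.5 kcal/mol, is what to expect at ωB97M-V/def2-TZVP: it held in eight of ten or more of these steps. This step's own sum, 83.8 kcal/mol, misses its barrier at ωB97M-V/def2-TZVP by 0.4 kcal/mol: within the allowance; with nothing added the two barriers lie 0.2 kcal/mol apart; this step is one of the 89 steps counted.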